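The bonds to be made and broken are read from the reaction as drawn, `C/[N:4]=[CH:5]/[CH:6]=[CH:7]\[O:9][C:3](=O)c1ccc(C#N)cc1>>C[N:4](/[CH:5]=[CH:6]\[CH:7]=[O:9])[C:3](=O)c1ccc(C#N)cc1`: N4-C3 forms and O9-C3 breaks. As drawn, from left to right, this step is a 1,5-shift of an acyl group from oxygen to nitrogen. The reactant is neutral, and its chain runs from N4 through C5, C6 and C7 to O9, five atoms in all. N4 carries a methyl group and is doubly bonded to C5, and that end of the chain is an imine. C5 bears one hydrogen and a single bond to C6. C6 and C7 each bear one hydrogen and share a double bond, across which C5 and O9 stand cis as drawn. O9 is singly bonded to both C7 and C3, and that end of the chain is an enol ester. C3 carries a carbonyl oxygen and a benzene ring, and the ring has a cyano group para to C3. The carbonyl oxygen, the benzene ring, the cyano group, the methyl group and the hydrogens on C5, C6 and C7 all keep their bonds in this step. Four bonds of the chain change their order as drawn. N4-C5 drops to a single bond. C5-C6 rises to a double bond. C6-C7 drops to a single bond. C7-O9 rises to a double bond. The product `C[N:4](/[CH:5]=[CH:6]\[CH:7]=[O:9])[C:3](=O)c1ccc(C#N)cc1` is a neutral tertiary amide, in which N4 now bears the methyl group, C5 and C3. N4 and C7 stand cis across the new double bond C5-C6, and C7, with its hydrogen and O9, is now an aldehyde carbon. Counted from the reactant at its lowest located minimum: electronic energies, gas phase, geometries from B3LYP-D3(BJ)/def2-SVP throughout. This step's barrier reads 11.4 kcal/mol at B3LYP-D3(BJ)/def2-SVP and 12.9 kcal/mol at ωB97M-V/def2-TZVP, a move by +1.5 kcal/mol. Its class, 96 steps computed alike, has a median of +2.3 kcal/mol for that change, with eight of ten from +1.2 kcal/mol to +3.1 kcal/mol: this step lies inside that span. What to allow for on a next step of this class computed alike: 1.1 kcal/mol around the barrier at B3LYP-D3(BJ)/def2-SVP with the class's median added, as in eight of ten or more of these steps. For this step the sum is 13.7 kcal/mol and the barrier at ωB97M-V/def2-TZVP 12.9 kcal/mol: 0.8 kcal/mol apart, within the allowance; with nothing added the two barriers lie 1.5 kcal/mol apart; this step is one of the 96 steps counted.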